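The reaction as drawn, `CC1(C)CC(=O)[N-:4]/[N+:5]1=[CH:3]/C.C[N:7]=[CH2:9]>>CC1(C)CC(=O)[N:4]2[N:5]1[C@@H:3](C)[N:7](C)[CH2:9]2`, places a methyl group on two of the reacting atoms. C3 carries one methyl group and one hydrogen, and it is doubly bonded to N5, the ring nitrogen with the formal positive charge. N5 is also joined to a ring carbon that holds two methyl groups. N4, with the formal negative charge, is the neighbour of N5 on the other side and stands next to the carbonyl carbon of the five-membered ring. In the partner, N7 bears a methyl group and C9 is a methylene end. Two bonds form, C3-N7 and N4-C9, so a new five-membered ring closes through N4, N5, C3, N7 and C9, and the product is bicyclic. C3-N5 drops to a single bond, and N7-C9 drops to a single bond.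

The step drawn here, read from left to right, is a 1,3-dipolar cycloaddition of an azomethine imine to an imine.

The saddle point, which has the endo shape, and the minima on both sides were optimised at B3LYP-D3(BJ)/def2-SVP. That set of geometries stays fixed throughout this discussion, and each other level enters as a single point on it. How high is the barrier at the level of the optimisation? What does each of the other levels give? And what separates those values from the first one?

For what comes next, unless the sentence names something else, read every energy as electronic energy at B3LYP-D3(BJ)/def2-SVP in the gas phase and every barrier as measured from the separated molecules. The optimised structures themselves give a barrier of 2.7 kcal/mol at B3LYP-D3(BJ)/def2-SVP in the gas phase, in electronic energy, above the separated molecules. The first single point returns a barrier of 12.8 kcal/mol at B3LYP/6-31G(d)//B3LYP-D3(BJ)/def2-SVP in the gas phase, in electronic energy, above the separated molecules. The second, which changes the basis set of the optimisation level, yields a barrier of 8.2 kcal/mol at B3LYP-D3(BJ)/def2-TZVP//B3LYP-D3(BJ)/def2-SVP in the gas phase, in electronic energy, above the separated molecules. A different functional enters with the remaining two levels, and the third single point returns a barrier of 2.8 kcal/mol at ωB97X-D/def2-SVP//B3LYP-D3(BJ)/def2-SVP in the gas phase, in electronic energy, above the separated molecules. The fourth yields a barrier of 8.0 kcal/mol at ωB97X-D/def2-TZVP//B3LYP-D3(BJ)/def2-SVP in the gas phase, in electronic energy, above the separated molecules.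

Now the energy change between the two sides of the drawn equation. The optimisation level gives a -35.3 kcal/mol reaction energy at B3LYP-D3(BJ)/def2-SVP in the gas phase, in electronic energy, between the separate, relaxed molecules of the two sides. The first single point returns a -24.7 kcal/mol reaction energy at B3LYP/6-31G(d)//B3LYP-D3(BJ)/def2-SVP in the gas phase, in electronic energy, between the separate, relaxed molecules of the two sides. Next comes a -26.3 kcal/mol reaction energy at B3LYP-D3(BJ)/def2-TZVP//B3LYP-D3(BJ)/def2-SVP in the gas phase, in electronic energy, between the separate, relaxed molecules of the two sides. The third single point yields a -44.2 kcal/mol reaction energy at ωB97X-D/def2-SVP//B3LYP-D3(BJ)/def2-SVP in the gas phase, in electronic energy, between the separate, relaxed molecules of the two sides. The fourth returns a -35.5 kcal/mol reaction energy at ωB97X-D/def2-TZVP//B3LYP-D3(BJ)/def2-SVP in the gas phase, in electronic energy, between the separate, relaxed molecules of the two sides.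

The barriers can now be set against the value at the optimisation level, one single point at a time and in the same order. For the first, with B3LYP-D3(BJ)/def2-SVP as the reference, B3LYP/6-31G(d)//B3LYP-D3(BJ)/def2-SVP gives a barrier, counted from the separated molecules, that is 10.1 kcal/mol higher, in electronic energy in the gas phase. For the second, with B3LYP-D3(BJ)/def2-SVP as the reference, B3LYP-D3(BJ)/def2-TZVP//B3LYP-D3(BJ)/def2-SVP gives a barrier, counted from the separated molecules, that is 5.5 kcal/mol higher, in electronic energy in the gas phase. For the third, with B3LYP-D3(BJ)/def2-SVP as the reference, ωB97X-D/def2-SVP//B3LYP-D3(BJ)/def2-SVP moves the barrier, counted from the separated molecules, by no more than 0.1 kcal/mol, in electronic energy in the gas phase: the two values count as about the same. For the fourth, with B3LYP-D3(BJ)/def2-SVP as the reference, ωB97X-D/def2-TZVP//B3LYP-D3(BJ)/def2-SVP gives a barrier, counted from the separated molecules, that is 5.3 kcal/mol higher, in electronic energy in the gas phase.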